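Which groups sit on the reacting atoms of `C/[N:5]=[N+:1](\C)[N-:4]C(=O)C(F)(F)F.CS[C:7]#[CH:8]>>CS[C:7]1=[CH:8][N:5](C)[N:1](C)[N:4]1C(=O)C(F)(F)F`? One reactant is a chain of three nitrogen atoms, N5, N1 and N4, with N1 in the middle. N5 carries a methyl group and is joined to N1 by a double bond. N1 carries another methyl group and bears a formal positive charge. N4 bears a formal negative charge, is joined to N1 by a single bond and carries a trifluoroacetyl group through its carbonyl carbon. The carbon next to that carbonyl carries three fluorine atoms.

What does the other reactant bring? It is a terminal alkyne. C7 carries a methylthio group through sulfur, and C8 carries one hydrogen. These two carbons are joined by a triple bond.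

Which atoms become bonded to which? The drawn product is `CS[C:7]1=[CH:8][N:5](C)[N:1](C)[N:4]1C(=O)C(F)(F)F`. Two bonds form, N5-C8 and N4-C7. The nitrogen end with the methyl group takes the carbon with the hydrogen, and the nitrogen end with the trifluoroacetyl group takes the carbon with the sulfur.

What becomes of the multiple bonds? N5-N1 drops to a single bond. C8 and C7 stay joined, now by a double bond in place of the triple bond. As drawn, the product carries no formal charge on any atom.

What ring results? Counting around the product gives a five-membered ring of three nitrogen atoms and two carbon atoms. It runs C7, C8, N5, N1, N4 and closes back on C7. Each substituent stays on its atom: methyl on N5 and N1, trifluoroacetyl on N4, methylthio on C7, hydrogen on C8.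

No structure was relaxed in a solvent: each number there rests on single points at the gas-phase geometries and is set against the gas phase; energies are electronic, at B3LYP-D3(BJ)/def2-SVP, the barrier counted from the complex of the two partners; 0.5 kcal/mol or less counts as about the same.

The calculation gives this step a barrier of 14.8 kcal/mol in the gas phase.

Acetonitrile raises the barrier by 1.6 kcal/mol in the conductor-like model and raises it by 0.8 kcal/mol in SMD.

Toluene raises the barrier by 0.9 kcal/mol in the conductor-like model and lowers it by 0.2 kcal/mol in SMD: the second counts as about the same as in the gas phase.

Acetonitrile leaves the barrier 0.7 kcal/mol above where toluene leaves it, both in the conductor-like model.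

The charges are IAO charges.

The labelled atoms are N5, N1 and N4 of the nitrogen chain and C7 and C8 of the alkyne, and at them N5-C8 and N4-C7 form, N5-N1 drops to a single bond and C8-C7 goes from a triple to a double bond as drawn.

The labelled atoms bear 0.19 e less charge, whatever its sign, at the transition state than at the reactant end of the path.

Take 100 steps computed alike whose labelled atoms bear over 0.10 e less charge, signs aside, at the transition state: acetonitrile in the conductor-like model lowers the barrier in 31 of them, leaves it about the same in 35 and raises it in 34; this step is among the 34 with the higher barrier; in SMD acetonitrile raises this step's barrier.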